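Two bonds have to be made in `C/[N:3]=[N+:7](\C)[N-:5]c1ccc(Br)cc1.[CH:8]#[CH:6]>>C[N:3]1[N:7](C)[N:5](c2ccc(Br)cc2)[CH:6]=[CH:8]1`: N3-C8 and N5-C6. No bond breaks as drawn. N3-N7 drops to a single bond, and C8-C6, a triple bond on the left, stands as a double bond on the right. The three nitrogens N3, N7 and N5 and the two carbons C8 and C6 close a ring of five atoms. Methyl groups stand on N3 and N7, the bromophenyl group on N5.

The step drawn here, read from left to right, is a 1,3-dipolar cycloaddition of an azimine to an alkyne.

One saddle point lies between the two ends of this step, and its height can be quoted as several numbers. How high is it? Which kind of energy does a given number belong to, and from which zero is it counted?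

Throughout, barriers are counted from the separated molecules; unless something else is named they are given in electronic energy, in the gas phase, at ωB97M-V/def2-TZVP//B3LYP-D3(BJ)/def2-SVP. The saddle point then comes out with a barrier in electronic energy above the separated molecules at ωB97M-V/def2-TZVP//B3LYP-D3(BJ)/def2-SVP in the gas phase that comes to 16.2 kcal/mol.

Zero-point energy is the vibrational energy that a molecule keeps even at absolute zero. With this term included, the calculation has a barrier in electronic energy with zero-point energy above the separated molecules at ωB97M-V/def2-TZVP//B3LYP-D3(BJ)/def2-SVP in the gas phase that comes to 17.2 kcal/mol. Enthalpy is the next kind of energy, and here the step shows a barrier in enthalpy above the separated molecules at ωB97M-V/def2-TZVP//B3LYP-D3(BJ)/def2-SVP in the gas phase that comes to 16.3 kcal/mol. Then free energy brings a barrier in free energy (harmonic, 1 atm) above the separated molecules at ωB97M-V/def2-TZVP//B3LYP-D3(BJ)/def2-SVP in the gas phase that comes to 27.5 kcal/mol. The low modes are another choice inside the free energy, and their treatment brings a barrier in free energy (low modes after Grimme, 1 atm) above the separated molecules at ωB97M-V/def2-TZVP//B3LYP-D3(BJ)/def2-SVP in the gas phase that comes to 27.7 kcal/mol. The standard state is the remaining choice, and changing it brings a barrier in free energy (harmonic, 1 M) above the separated molecules at ωB97M-V/def2-TZVP//B3LYP-D3(BJ)/def2-SVP in the gas phase that comes to 25.6 kcal/mol. The same change, taken with the treatment of the low modes, brings a barrier in free energy (low modes after Grimme, 1 M) above the separated molecules at ωB97M-V/def2-TZVP//B3LYP-D3(BJ)/def2-SVP in the gas phase that comes to 25.8 kcal/mol.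

So far each count has started from the separated molecules. From where else can a count start? The two molecules also form a complex, and that complex is the minimum at the reactant end of the path. The same saddle point, counted from there, stands at a barrier in electronic energy above the complex of the two partners at ωB97M-V/def2-TZVP//B3LYP-D3(BJ)/def2-SVP in the gas phase that comes to 19.9 kcal/mol. In free energy the same start gives a barrier in free energy (harmonic, 1 atm) above the complex of the two partners at ωB97M-V/def2-TZVP//B3LYP-D3(BJ)/def2-SVP in the gas phase that comes to 23.4 kcal/mol.

How far apart do the two zeros lie? Counted from the complex of the two partners the barrier in electronic energy at B3LYP-D3(BJ)/def2-SVP in the gas phase is 4.8 kcal/mol higher than counted from the separated molecules. One caution: in a basis of this size each partner borrows the other's basis functions once the two are close, which lowers the complex and the transition state by a few kcal/mol against the separated molecules (basis-set superposition).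

Where does the step lead? The path has a -45.4 kcal/mol reaction energy in electronic energy between the minima at the two ends of the path at B3LYP-D3(BJ)/def2-SVP in the gas phase. The step has a -46.9 kcal/mol reaction energy in electronic energy between the minima at the two ends of the path at ωB97M-V/def2-TZVP//B3LYP-D3(BJ)/def2-SVP in the gas phase.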